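Student: How do I work out what happens when these two molecules meet, and how high the barrier is?

Here is the problem, put properly. Consider the reaction `C[C:7](C)=[CH2:5].C=C[NH:1][CH3:2]>>C=C[N:1]=[CH2:2].C[CH:7](C)[CH3:5]`, in which `C=CNC` hands two hydrogen atoms to `C=C(C)C`. On the convention for the answer: what follows is electronic energy at B3LYP-D3/TZVP in the gas phase wherever nothing else is named, with each barrier counted from the separate reactants, each as the data set optimised it on its own. Bond orders and charges are ours, at B3LYP-D3(BJ)/def2-SVP on the geometries of the RGD1 data set; the energies are that set's own, at B3LYP-D3/TZVP; the set assigned the saddle point to this reaction with a trained classifier, and it reports no path followed from it at a DFT level. Find the barrier of the step and its reaction energy.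

Now the solution, from the structures. In the reactants, N1 carries H1 and is bonded to the methyl carbon C2, which carries H2. The other reactant has a double bond between C7, which bears two methyl groups, and the methylene carbon C5. In the products, N1 and C2 hold a double bond and both hydrogens sit on the former alkene: the former H1 on C7, the former H2 on C5. So two bonds break, H1-N1 and H2-C2, and two form, C7-H1 and C5-H2. Alongside them C2-N1 rises to a double bond and C7-C5 drops to a single bond. Count the reacting atoms around: N1, H1, C7, C5, H2, C2 and back to N1. That is a ring of six atoms at the transition state, with both hydrogens held between their old and new partners.

What does that ring look like at the saddle point? The calculation gives C5-H2 at 1.32 Å and C7-H1 at 1.40 Å and H2-C2 at 1.42 Å and H1-N1 at 1.25 Å at the transition state.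

How far has each bond changed there? To read the next numbers you need a definition: bond orders are Wiberg bond orders in the IAO basis and charges are IAO charges, at B3LYP-D3(BJ)/def2-SVP on the data set's geometries. For the hydrogen between the two carbons, H2-C2 has made 56% of its change in bond order at the transition state, and C5-H2 has made 55% of its change in bond order. For the hydrogen between nitrogen and carbon, H1-N1 has made 44% of its change in bond order, and C7-H1 has made 42% of its change in bond order. What of the two bonds of the ring that hold no hydrogen? The calculation gives a C2-N1 bond order of 1.32 and a C7-C5 bond order of 1.29.

Where does the saddle point stand between the two sides? Over the four bonds, on average the four forming and breaking bonds stand at 49% of their change in bond order, and this is a central transition state.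

Does either hydrogen carry a charge? The calculation puts 0.19 e on H1 at the transition state and 0.12 e on H2.

Now the energies. How high is the climb with four bonds changing in one ring? The calculation gives a barrier of 46.3 kcal/mol in electronic energy at B3LYP-D3/TZVP in the gas phase (above the separate reactants, each as the data set optimised it on its own). What does the exchange of one carbon-carbon double bond for one carbon-nitrogen double bond come to? The calculation gives a reaction energy of -0.4 kcal/mol in electronic energy at B3LYP-D3/TZVP in the gas phase (between the molecules of the two sides, each as the data set optimised it on its own). And the way back? For that the calculation gives a 46.7 kcal/mol reverse barrier in electronic energy at B3LYP-D3/TZVP in the gas phase (above the separate products, each as the data set optimised it on its own).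

The answer: a barrier of 46.3 kcal/mol in electronic energy at B3LYP-D3/TZVP in the gas phase (above the separate reactants, each as the data set optimised it on its own); a reaction energy of -0.4 kcal/mol in electronic energy at B3LYP-D3/TZVP in the gas phase (between the molecules of the two sides, each as the data set optimised it on its own).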